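The ring of atoms in which the bonds change is built from two molecules: `CC(=O)[C:9]#[N+:4][O-:5].C1CC([CH:7]=[CH2:3])C1>>CC(=O)[C:9]1=[N:4][O:5][CH2:3][C@@H:7]1C1CCC1`. At the transition state the reacting atoms form a ring of five atoms, running C9, N4, O5, C3, C7 and back to C9.

Where do C9, N4 and O5 come from? They are one chain in `CC(=O)[C:9]#[N+:4][O-:5]`, a nitrile oxide. C9 carries the acetyl group and is joined to N4 by a triple bond as drawn. N4 bears a formal positive charge, and O5, at the end of the chain, bears a formal negative one.

And C7 and C3? They are the two carbons of the double bond in `[CH2:3]=[CH:7]C1CCC1`. C3 is a methylene end with two hydrogens. C7 has one hydrogen and carries the cyclobutyl group.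

Which ends join? The product `CC(=O)[C:9]1=[N:4][O:5][CH2:3][C@@H:7]1C1CCC1` has C9 bonded to C7 and O5 bonded to C3. Two bonds form, C9-C7 and O5-C3, and they close a five-membered ring with nitrogen and oxygen side by side. The cyclobutyl group and the acetyl group end up on neighbouring ring atoms, C7 and C9, while the methylene carbon C3 stands next to O5.

What becomes of the multiple bonds? C7-C3 drops to a single bond. C9-N4, a triple bond in the reactant as drawn, is a double bond in the product. The formal charges on N4 and O5 are gone, and C7 is a stereocentre as drawn.

What stays untouched? The acetyl group keeps its carbon-oxygen double bond, and the four-membered carbon ring keeps all its bonds. C3 keeps its two hydrogens and C7 its one. Every atom of the two reactants is found in the product.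

How high is the barrier to closing this ring?

Energies are electronic, at B3LYP-D3(BJ)/def2-SVP; the barrier is counted from the complex of the two partners; each number in a solvent rests on single points at the gas-phase geometries and is set against the gas phase; 0.5 kcal/mol or less counts as about the same. The calculation gives a barrier of 12.9 kcal/mol in the gas phase.

For acetonitrile, the conductor-like model raises the barrier by 0.5 kcal/mol; SMD raises it by 0.6 kcal/mol: the first counts as about the same as in the gas phase. For toluene, the conductor-like model raises the barrier by 0.2 kcal/mol; SMD raises it by 0.4 kcal/mol: both count as about the same as in the gas phase. Acetonitrile and toluene leave the barrier about where the other does, 0.3 kcal/mol apart, both in the conductor-like model.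

By charge is meant the IAO charge. The labelled atoms are C9, N4 and O5 of `CC(=O)[C:9]#[N+:4][O-:5]` and C7 and C3 of `[CH2:3]=[CH:7]C1CCC1`: C9-C7 and O5-C3 form, C9-N4 goes from a triple to a double bond as drawn, and C7-C3 drops to a single bond. Signs aside, the labelled atoms bear 0.22 e less charge at the transition state than at the reactant end of the path. Of every 100 steps computed alike whose labelled atoms bear over 0.10 e less charge, signs aside, at the transition state, acetonitrile in the conductor-like model lowers the barrier in 31, leaves it about the same in 36 and raises it in 33: this step is one of the 36 with about the same barrier; in SMD acetonitrile raises this step's barrier.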